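Each nitrogen of `CN=[C:2]=[N:6]C` carries a methyl group, and the central carbon C2 stands between N6 and the other nitrogen. In `C[C:7](=[O:4])[OH:9]` a methyl group stands on C7, which also bears O4 and O9, and H9 stands on O9. Read as drawn, the step is `CN=[C:2]=[N:6]C.C[C:7](=[O:4])[OH:9]>>C/N=[C:2](/[NH:6]C)[O:4][C:7](C)=[O:9]`. Here N6-H9 and C2-O4 form and O9-H9 breaks. In the drawn product N6-C2 drops to a single bond, O4-C7 drops to a single bond and C7-O9 rises to a double bond.

As drawn, from left to right, this step is an addition of a carboxylic acid to a carbodiimide over a ring of six, giving the O-acylisourea.

The forecaster pictured H9 moving to N6 while O4 attacked C2 in one motion. It reasoned that the six-membered cycle would keep the hydrogen transfer nearly linear. The forecaster thought that protonation of N6 would make C2 still more electrophilic. The forecaster judged the methyl groups too small to hinder the approach. The forecaster concluded that the two motions would cooperate, and that this should settle the barrier above the complex. For the overall energy, the forecaster reasoned that forming C2-O4 and N6-H9 would outweigh the loss of O9-H9 and one carbon-nitrogen pi bond. It expected relief of the cumulated double bonds to help, and it concluded that the step should run clearly downhill.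

Energies are given in electronic energy at ωB97M-V/def2-TZVP//B3LYP-D3(BJ)/def2-SVP in the gas phase, unless something else is named, and a barrier is counted from the complex of the two partners. The calculation finds a 17.1 kcal/mol barrier in electronic energy above the complex of the two partners at ωB97M-V/def2-TZVP//B3LYP-D3(BJ)/def2-SVP in the gas phase. The blind forecast of 17.0 kcal/mol for the barrier in electronic energy above the complex of the two partners at ωB97M-V/def2-TZVP//B3LYP-D3(BJ)/def2-SVP in the gas phase came out 0.1 kcal/mol too low, which counts as a hit.

The same saddle point can be quoted in other kinds of energy. With zero-point energy, the computed figure is a 14.9 kcal/mol barrier in electronic energy with zero-point energy above the complex of the two partners at ωB97M-V/def2-TZVP//B3LYP-D3(BJ)/def2-SVP in the gas phase. Enthalpy brings a 14.3 kcal/mol barrier in enthalpy above the complex of the two partners at ωB97M-V/def2-TZVP//B3LYP-D3(BJ)/def2-SVP in the gas phase. The harmonic treatment yields a 15.3 kcal/mol barrier in free energy (harmonic, 1 atm) above the complex of the two partners at ωB97M-V/def2-TZVP//B3LYP-D3(BJ)/def2-SVP in the gas phase.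

The treatment of low modes after Grimme places the entropy of each vibration between that of a harmonic oscillator and that of a free rotor, the softer the vibration the closer to the rotor, and it leaves zero-point energy and enthalpy harmonic. This treatment yields a 15.5 kcal/mol barrier in free energy (low modes after Grimme, 1 atm) above the complex of the two partners at ωB97M-V/def2-TZVP//B3LYP-D3(BJ)/def2-SVP in the gas phase. At the other standard state stand a 15.3 kcal/mol barrier in free energy (harmonic, 1 M) above the complex of the two partners at ωB97M-V/def2-TZVP//B3LYP-D3(BJ)/def2-SVP in the gas phase and a 15.5 kcal/mol barrier in free energy (low modes after Grimme, 1 M) above the complex of the two partners at ωB97M-V/def2-TZVP//B3LYP-D3(BJ)/def2-SVP in the gas phase.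

The next question concerns the level of theory. Keeping the structures of the saddle point and of the minima on both sides as B3LYP-D3(BJ)/def2-SVP gave them, the barrier in electronic energy above the complex of the two partners in the gas phase is 15.2 kcal/mol at B3LYP-D3(BJ)/def2-SVP, 15.2 kcal/mol at B3LYP-D3(BJ)/6-31G(d), 18.5 kcal/mol at M06-2X/6-311+G(d,p), 17.5 kcal/mol at M06-2X/6-31G(d) and 17.1 kcal/mol at ωB97M-V/def2-TZVP. Taken singly, in electronic energy in the gas phase, the change from B3LYP-D3(BJ)/def2-SVP to B3LYP-D3(BJ)/6-31G(d)//B3LYP-D3(BJ)/def2-SVP moves the barrier, counted from the complex of the two partners, by 0.0 kcal/mol, which counts as about the same. Next, in electronic energy in the gas phase, the change from B3LYP-D3(BJ)/def2-SVP to M06-2X/6-31G(d)//B3LYP-D3(BJ)/def2-SVP raises the barrier, counted from the complex of the two partners, by 2.3 kcal/mol. Likewise, in electronic energy in the gas phase, the change from B3LYP-D3(BJ)/def2-SVP to M06-2X/6-311+G(d,p)//B3LYP-D3(BJ)/def2-SVP raises the barrier, counted from the complex of the two partners, by 3.3 kcal/mol.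

Continuum solvent comes last. Going from the gas phase to a conductor-like polarizable continuum model of acetonitrile at B3LYP-D3(BJ)/def2-SVP, in electronic energy, moves the barrier, counted from the complex of the two partners, by 0.7 kcal/mol, which counts as about the same. In the same way, going from the gas phase to the SMD (solvation model based on density) continuum model of acetonitrile at B3LYP-D3(BJ)/def2-SVP, in electronic energy, moves the barrier, counted from the complex of the two partners, by 0.2 kcal/mol, which counts as about the same. For the second solvent, going from the gas phase to a conductor-like polarizable continuum model of toluene at B3LYP-D3(BJ)/def2-SVP, in electronic energy, moves the barrier, counted from the complex of the two partners, by 0.4 kcal/mol, which counts as about the same. Finally, going from the gas phase to the SMD (solvation model based on density) continuum model of toluene at B3LYP-D3(BJ)/def2-SVP, in electronic energy, moves the barrier, counted from the complex of the two partners, by 0.6 kcal/mol, which counts as about the same.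

The step leads on to the product. The geometry's own level has a reaction energy in electronic energy between the minima at the two ends of the path at B3LYP-D3(BJ)/def2-SVP in the gas phase that comes to -6.8 kcal/mol. The calculation reaches a reaction energy in electronic energy between the minima at the two ends of the path at ωB97M-V/def2-TZVP//B3LYP-D3(BJ)/def2-SVP in the gas phase that comes to -8.4 kcal/mol. The blind forecast of -12.0 kcal/mol for the reaction energy in electronic energy between the minima at the two ends of the path at ωB97M-V/def2-TZVP//B3LYP-D3(BJ)/def2-SVP in the gas phase came out 3.6 kcal/mol too low.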